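`C[C:7]1=[C:3](Cl)[CH2:4][N:2]=[N:5][CH2:9]1>>C[C:7]([C:3](Cl)=[CH2:4])=[CH2:9].[N:2]#[N:5]`

`C[C:7]1=[C:3](F)[CH2:4][N:2]=[N:5][CH2:9]1>>C[C:7]([C:3](F)=[CH2:4])=[CH2:9].[N:2]#[N:5]`

The two reactions drawn here belong to one class: read from left to right, each is a retro-Diels-Alder loss of dinitrogen from a 3,6-dihydropyridazine to a diene.

The single change between the two structures is the halogen on C3: the chloro member carries chlorine there, the fluoro member fluorine. Each reactant is a six-membered ring of four carbons and two nitrogens. Its atoms run C7, C3, C4, N2, N5, C9 and back to C7, with double bonds between C7 and C3 and between N2 and N5, methylene groups at C4 and C9, and a methyl group on C7. In both members, C4-N2 and C9-N5 break. C4-C3 rises to a double bond, C7-C9 rises to a double bond, C3-C7 drops to a single bond and N5-N2 rises to a triple bond. C3 keeps all its neighbours and is bonded directly to C4, a carbon that loses its bond to nitrogen; C9, the other such carbon, stands on the far side of C7. The products are dinitrogen, from N2 and N5, and an open-chain diene with methylene ends at C4 and C9.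

Gaps of 1.0 kcal/mol or less are left uncalled; every barrier below is computed at B3LYP-D3(BJ)/def2-SVP in the gas phase; the geometries come from B3LYP-D3(BJ)/def2-SVP for both kinds of energy, the harmonic frequencies from the same level; either member's barrier starts from the reactant at its lowest located minimum; 298.15 K and 1 atm, ideal gas, are the conditions of the free energies.

In electronic energy the barrier is 11.5 kcal/mol for the chloro member and 10.7 kcal/mol for the fluoro member; at 0.8 kcal/mol apart the two are too close to call.

In free energy one finds a barrier of 9.7 kcal/mol for the chloro member and of 8.1 kcal/mol for the fluoro member; between the two lies a gap of 1.6 kcal/mol, the fluoro member being the lower.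

With the change of the kind of energy the chloro member's barrier moves by -1.8 kcal/mol and the fluoro member's by -2.6 kcal/mol; the gap between the two, counted as the fluoro member's barrier less the chloro member's, changes from -0.8 kcal/mol to -1.6 kcal/mol, by 0.8 kcal/mol.

With 315 pairs of 253 reactions of this class counted, a gap moves by 0.4 kcal/mol in the median where a barrier moves by 1.8 kcal/mol (sizes alone), and by 0.7 kcal/mol or less in eight pairs of ten; where the gap is called in electronic energy, in 144 pairs, the order holds in free energy in 120, turns in none and is too close to call in 24; this pair is among those counted.

As for a further pair of this class, take the gap in electronic energy as the estimate of the gap in free energy, usually to within 0.7 kcal/mol; a single barrier is another matter: its median move, 1.8 kcal/mol, is at least twice the gap's, 0.4 kcal/mol; none of these numbers says how accurate the harmonic treatment is.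

Worked on this pair: a move of 0.8 kcal/mol, beyond the 0.7 kcal/mol that eight of ten keep; and an order that cannot be called in electronic energy is called in free energy: the lower barrier is the fluoro member's.

How often such an estimate holds was counted on some computed cases of the class; for further cases it may hold less often.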